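In `FC(F)(F)[C:4](=[NH:6])[O:7][CH2:8]/[CH:3]=[CH:2]\c1ccccc1>>FC(F)(F)[C:4]([NH:6][C@H:2](c1ccccc1)[CH:3]=[CH2:8])=[O:7]`, N6-C2 has to be made and O7-C8 has to be broken. The step drawn here, read from left to right, is a [3,3]-sigmatropic rearrangement of an allylic imidate to an amide (the Overman type). The reactant, `[NH:6]=[C:4]([O:7][CH2:8]/[CH:3]=[CH:2]\c1ccccc1)C(F)(F)F`, is an imidate: C4 carries the trifluoromethyl group, a double bond to N6 and a single bond to O7, and N6 bears one hydrogen. O7 is joined to the methylene carbon C8, and C8 is joined to C3, which bears one hydrogen and a double bond to C2. C2 carries one hydrogen and the phenyl ring, and the drawing places the phenyl ring and C8 cis across that double bond. The six atoms N6, C4, O7, C8, C3 and C2 form an open chain with N6 and C2 at its ends; the new bond joins these ends, and the bond that is lost lies in the middle of the chain. The product, `[CH2:8]=[CH:3][C@H:2]([NH:6][C:4](=[O:7])C(F)(F)F)c1ccccc1`, is an amide in which C4 carries the trifluoromethyl group, a double bond to O7 and a single bond to N6, while N6 bears one hydrogen and C2. C4-O7 rises to a double bond and N6-C4 drops to a single bond. On the carbon side, C8-C3 rises to a double bond and C3-C2 drops to a single bond, which leaves a methylene end at C8. C2 holds four different groups in the product, namely hydrogen, the phenyl ring, N6 and C3, and it is drawn with one defined configuration. Each reaction energy is taken between the reactant and the product, each at its lowest located minimum; the geometries come from B3LYP-D3(BJ)/def2-SVP and stay the same at both levels; electronic energies in the gas phase are used throughout. For this step the calculation gives a reaction energy of -16.0 kcal/mol at B3LYP-D3(BJ)/def2-SVP and of -15.4 kcal/mol at ωB97M-V/def2-TZVP, a shift of +0.6 kcal/mol. Over 279 counted steps of this class, the shift has its median at +2.6 kcal/mol; +0.6 kcal/mol to +4.7 kcal/mol holds eight of ten; this step, one of those counted, lies at the lower end of that span. As to a further step of the class, add 2.6 kcal/mol to its reaction energy at B3LYP-D3(BJ)/def2-SVP to estimate the one at ωB97M-V/def2-TZVP; 2.1 kcal/mol is the margin, that span's farthest reach from its median; what the margin covers is the shift's spread among the counted steps, not the error of either level. On this step: -16.0 kcal/mol plus 2.6 kcal/mol gives -13.4 kcal/mol; the calculation at ωB97M-V/def2-TZVP has -15.4 kcal/mol; the difference, 2.0 kcal/mol, is inside the margin.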